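What can be read off the drawing alone? The reactant `Br[C:3]([CH2:4][CH2:2][CH:9]=[CH2:6])=[CH2:7]` is a chain of six carbons with a double bond at either end. A bromine sits on C3, which also carries the terminal methylene C7 and the chain methylene C4. The other alkene is C9 with its terminal methylene C6, and C9 is joined to the methylene C2. The product `Br[C:3](=[CH2:4])[CH2:7][CH2:6][CH:9]=[CH2:2]` is the same compound with the roles of the carbons exchanged. Between the two drawings C6-C7 forms and C2-C4 breaks. C9-C2 rises to a double bond and so does C4-C3, while C6-C9 drops to a single bond and so does C3-C7. The six reacting atoms form a ring at the transition state, and its shape is a chair.

What would one expect without any number? The forecaster reasoned that the making and the breaking of the two single bonds should belong to one event, so that the path would run smoothly and hold no intermediate. The forecaster argued that reactant and product should be equal in energy, so the transition state should sit in the middle of the path. It reasoned that neither bond change would lead the other. The forecaster thought that the bromine would stand on an atom whose bonding changes least, and that its effects should roughly cancel. The forecaster concluded that the barrier should lie close to that of the unsubstituted chair rearrangement.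

Before any of this can be tested, two conventions have to be known. On energies: unless something else is named, an energy here is an electronic energy at B3LYP-D3(BJ)/def2-SVP in the gas phase, and a barrier is counted from the minimum at the reactant end of the path. On the bonds: by bond order is meant the Wiberg bond order in the IAO basis, by charge the IAO charge.

Where do the atoms stand at the start of the stretch that matters? The pair to watch is the gap between the two terminal methylenes and the bond between the two chain methylenes: 1% into the stretch of the path in which the bonds change, the electronic energy at B3LYP-D3(BJ)/def2-SVP in the gas phase stands at 9.9 kcal/mol above the minimum at the reactant end of the path; C6-C7 is 2.60 Å long (bond order 0.06), C2-C4 is 1.58 Å long (0.94).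

Where on the path is the top? The calculation places it plainly: the transition state comes at 50% of the stretch of the path in which the bonds change. On that position: the blind forecast that the transition state would be central holds: judged by how far the bond changes have come, the transition state is central.

How high is the top? The calculation gives a 30.9 kcal/mol barrier in electronic energy above the minimum at the reactant end of the path at B3LYP-D3(BJ)/def2-SVP in the gas phase. A second level on the same geometry gives a 35.4 kcal/mol barrier in electronic energy above the minimum at the reactant end of the path at ωB97M-V/def2-TZVP//B3LYP-D3(BJ)/def2-SVP in the gas phase. On the height: the blind forecast of 33.0 kcal/mol for the barrier in electronic energy above the minimum at the reactant end of the path at B3LYP-D3(BJ)/def2-SVP in the gas phase came out 2.1 kcal/mol too high.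

Does anything interrupt the way across? On the form of the path: the blind forecast that the path would run in one stage holds: the path runs in one stage.

What of the sequence of the two single bonds? Here the sceptic has to be content with this: the forecast that the two bonds would change together along the path is left without a verdict here.

The same pair of distances is the thing to look at again at the product end, where 99% into the stretch of the path in which the bonds change, the electronic energy at B3LYP-D3(BJ)/def2-SVP in the gas phase stands at 9.9 kcal/mol above the minimum at the reactant end of the path; C6-C7 is 1.58 Å long (bond order 0.94), C2-C4 is 2.60 Å long (0.06).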